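In `[CH2:2]=[CH:4][C:1](=[CH2:7])Cl` a chlorine sits on C1, and C1 carries both unsaturated arms: it is double-bonded to the methylene end C7 and single-bonded to C4, which is double-bonded to the methylene end C2. In `[O:9]=[CH:6]Cc1ccoc1` the aldehyde carbon C6 is double-bonded to O9 and carries a methylene group that leads to a furan ring. The reacting atoms at the aldehyde therefore have a hydrogen and that methylene group as their only neighbours, and the furan ring stands one carbon away from C6.

The reaction as drawn is `Cl[C:1]([CH:4]=[CH2:2])=[CH2:7].c1cc(C[CH:6]=[O:9])co1>>Cl[C:1]1=[CH:4][CH2:2][C@H:6](Cc2ccoc2)[O:9][CH2:7]1`. The bonds that must form are C2-C6 and C7-O9. C1-C7 drops to a single bond, C2-C4 drops to a single bond, C6-O9 drops to a single bond, and C4-C1 rises to a double bond. The drawn product holds a six-membered ring with one oxygen in it.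

The step drawn here, read from left to right, is a hetero-Diels-Alder reaction of a diene with a heterodienophile.

From these structures the forecaster reasoned that an unactivated aliphatic aldehyde was a poor dienophile beside an alkene with an electron-withdrawing group. It thought the carbonyl pi bond polarized but its orbitals poorly matched to a neutral diene. The forecaster judged the chlorinated diene only modestly activated. It assumed a further cost in reaching the s-cis form of the diene. Each of these points should push the barrier up. For the reaction energy the forecaster reasoned that two pi bonds would be traded for two sigma bonds. It thought a strong carbon-oxygen pi bond would leave less energy to release than an all-carbon partner.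

The first question is the height of the saddle point. Unless something else is named, an energy here is an electronic energy at ωB97M-V/def2-TZVP on geometries from B3LYP-D3(BJ)/def2-SVP in the gas phase and a barrier is counted from the separated molecules. The calculation gives a barrier of 25.8 kcal/mol at ωB97M-V/def2-TZVP//B3LYP-D3(BJ)/def2-SVP in the gas phase, in electronic energy, above the separated molecules. The blind forecast of 29.0 kcal/mol for the barrier in electronic energy above the separated molecules at ωB97M-V/def2-TZVP//B3LYP-D3(BJ)/def2-SVP in the gas phase came out 3.2 kcal/mol too high.

That figure is one of several for the same saddle point. The next kind of energy brings a barrier of 28.0 kcal/mol at ωB97M-V/def2-TZVP//B3LYP-D3(BJ)/def2-SVP in the gas phase, in electronic energy with zero-point energy, above the separated molecules. Enthalpy comes next, with a barrier of 27.0 kcal/mol at ωB97M-V/def2-TZVP//B3LYP-D3(BJ)/def2-SVP in the gas phase, in enthalpy, above the separated molecules. The free energy of activation is the difference in free energy between the saddle point and the chosen starting point, the quantity that enters a rate through transition-state theory. For this step it appears as a barrier of 41.8 kcal/mol at ωB97M-V/def2-TZVP//B3LYP-D3(BJ)/def2-SVP in the gas phase, in free energy (harmonic, 1 atm), above the separated molecules. The treatment of low modes after Grimme brings a barrier of 42.4 kcal/mol at ωB97M-V/def2-TZVP//B3LYP-D3(BJ)/def2-SVP in the gas phase, in free energy (low modes after Grimme, 1 atm), above the separated molecules. A change of standard state yields a barrier of 40.0 kcal/mol at ωB97M-V/def2-TZVP//B3LYP-D3(BJ)/def2-SVP in the gas phase, in free energy (harmonic, 1 M), above the separated molecules, and with the low modes after Grimme a barrier of 40.5 kcal/mol at ωB97M-V/def2-TZVP//B3LYP-D3(BJ)/def2-SVP in the gas phase, in free energy (low modes after Grimme, 1 M), above the separated molecules.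

Up to this point every barrier has started from the separated molecules. Two partners can also be counted from the complex they form, the minimum at the reactant end of the path. From that complex the computed climb is a barrier of 28.3 kcal/mol at ωB97M-V/def2-TZVP//B3LYP-D3(BJ)/def2-SVP in the gas phase, in electronic energy, above the complex of the two partners. The same saddle point also shows a barrier of 33.3 kcal/mol at ωB97M-V/def2-TZVP//B3LYP-D3(BJ)/def2-SVP in the gas phase, in free energy (harmonic, 1 atm), above the complex of the two partners.

The path ends at the product `ClC1=CC[C@H](Cc2ccoc2)OC1`. The step has a -20.2 kcal/mol reaction energy at ωB97M-V/def2-TZVP//B3LYP-D3(BJ)/def2-SVP in the gas phase, in electronic energy, between the minima at the two ends of the path. The calculation also yields a -18.7 kcal/mol reaction energy at B3LYP-D3(BJ)/def2-SVP in the gas phase, in electronic energy, between the minima at the two ends of the path. The step shows a -29.2 kcal/mol reaction energy at ωB97M-V/def2-TZVP//B3LYP-D3(BJ)/def2-SVP in the gas phase, in electronic energy, between the separate, relaxed molecules of the two sides. The blind forecast of -17.0 kcal/mol for the reaction energy in electronic energy between the separate, relaxed molecules of the two sides at ωB97M-V/def2-TZVP//B3LYP-D3(BJ)/def2-SVP in the gas phase came out 12.2 kcal/mol too high.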